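`[CH:5]#[N+:3][NH-:7].COC(=O)c1ccc([C:2]#[CH:1])cc1>>COC(=O)c1ccc(-[c:2]2[cH:5][n:3][nH:7][cH:1]2)cc1`

`[CH:5]#[N+:3][NH-:7].c1coc([C:2]#[CH:1])n1>>c1coc(-[c:2]2[cH:5][n:3][nH:7][cH:1]2)n1`

The two reactions shown share their class: either one, taken from left to right as drawn, is a 1,3-dipolar cycloaddition of a nitrile imine to an alkyne.

Same in both: the left-hand side holds the nitrile imine, with C5 carrying one hydrogen and triple-bonded to N3, N3 bonded to N7, and N7 carrying one hydrogen, a formal plus charge on N3 and a formal minus charge on N7. Beside it stands a terminal alkyne, C2 triple-bonded to C1, with one hydrogen on C1. The right-hand side of each reaction is one neutral molecule built on a five-membered ring of C2, C5, N3, N7 and C1. Two bonds form, the same two in both reactions: C5-C2 and N7-C1. Each links an end of the nitrile imine to an end of the alkyne. Every pair of atoms bonded on the left-hand side is still bonded on the right-hand side. What is gone is the two triple bonds, with C5-N3 and C2-C1 now ring bonds, and the formal charges on N3 and N7.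

The one changed group stands on C2. In the 4-(methoxycarbonyl)phenyl member it is a benzene ring bonded to C2 through one ring carbon, with the methyl ester on the ring carbon opposite. In the oxazol-2-yl member it is a five-membered ring bonded to C2 through the ring carbon between its oxygen and its nitrogen. On the left-hand side of each member the group sits on an alkyne carbon. On the right-hand side it sits on a ring carbon, the same C2, which now also carries the new bond to C5. Either way, the group stands directly on an atom whose bonds change.

In the solvent model no structure is relaxed again: reactants and products stand as optimised in the gas phase; both reaction energies are defined alike: the difference between the separate, relaxed molecules of the two sides, with the left-hand side subtracted; the four reaction energies are electronic energies, computed at B3LYP-D3(BJ)/def2-SVP; a difference of 1.0 kcal/mol or less is too close to call; above that, the lower reaction energy is the more negative or less positive one.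

In the gas phase, -109.8 kcal/mol is computed as the reaction energy of the 4-(methoxycarbonyl)phenyl member, -115.3 kcal/mol as that of the oxazol-2-yl member, so that the oxazol-2-yl member lies 5.5 kcal/mol lower.

In a conductor-like polarizable continuum model of acetonitrile the 4-(methoxycarbonyl)phenyl member shows a reaction energy of -109.8 kcal/mol, the oxazol-2-yl member one of -114.0 kcal/mol: the oxazol-2-yl member is lower in reaction energy by 4.2 kcal/mol.

The oxazol-2-yl member's reaction energy less the 4-(methoxycarbonyl)phenyl member's equals the energy of an exchange on paper, in which the oxazol-2-yl member's reaction runs forwards and the 4-(methoxycarbonyl)phenyl member's backwards.

The step from the gas phase to the conductor-like model of acetonitrile changes the reaction energy of the 4-(methoxycarbonyl)phenyl member by 0.0 kcal/mol and that of the oxazol-2-yl member by +1.3 kcal/mol; the difference between the two changes by 1.3 kcal/mol, from -5.5 kcal/mol to -4.2 kcal/mol.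

The count for this class covers 190 pairs built from 199 reactions: 0.6 kcal/mol is the median size of a difference's change, 1.4 kcal/mol that of a reaction energy's shift; in eight pairs out of ten the change is 1.3 kcal/mol or less; for the 136 pairs that can be ranked in the gas phase, the ranking in the conductor-like model of acetonitrile is the same in 119, reversed in none and too close to call in 17; this pair was itself counted for the class.

For one more pair from the class, carry the difference in the gas phase over unchanged; eight times out of ten the difference in the conductor-like model of acetonitrile lies within 1.3 kcal/mol of that; the ranking is kept in 119 of 136 ranked pairs; single reaction energies are shifted at least twice as much, 1.4 kcal/mol against 0.6 kcal/mol in the median; whether the continuum model is right in itself, these counts do not say.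

Carried over unchanged, this pair's difference would be off by 1.3 kcal/mol, within the 1.3 kcal/mol allowed; the oxazol-2-yl member stays the lower member, in the gas phase and in the conductor-like model of acetonitrile.

How often such an estimate holds was counted on some computed cases of the class; for further cases it may hold less often.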